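The forecaster could see the drawn structures and the bonds that change, and it could see no calculated number. The reaction as drawn runs `C[Si](C)(C)/[C:9]([CH3:6])=[CH:8]/[CH:5]=[CH:1]\C=C\Cl>>C[Si](C)(C)[C:9](=[CH2:6])/[CH:8]=[CH:5]\[CH2:1]/C=C/Cl`. The step drawn here, read from left to right, is a [1,5]-sigmatropic hydrogen shift.

Start with the left side. C6 is a methyl carbon on C9, and C9 also bears the trimethylsilyl group. Counting along the chain from that methyl carbon gives C6, C9, C8, C5 and C1, five carbons in a row, and C1 carries the chlorovinyl group. In the reactant C9 is double-bonded to C8, and C5 is double-bonded to C1. On the right side C6 has become a methylene end on C9, and C1 is a saturated carbon that holds the former H6. So H6-C6 breaks and H6-C1 forms. C6-C9 and C8-C5 each rise to a double bond, while C9-C8 and C5-C1 each drop to a single bond.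

The forecaster reasoned that the migration would put a saturated carbon at C1 and would break the conjugated chain into a diene and a separate alkene. The forecaster concluded that the product should be less stabilized and the step noticeably endothermic. It argued that this should push the barrier up. It reasoned that an endothermic step should have its transition state toward the product. The forecaster pictured both partial bonds near the middle of the transfer, with the bond to C1 somewhat short and the bond to C6 somewhat long. The transition state was therefore expected to be late.

With the structures read, the energies come next. Energies are given in electronic energy at ωB97M-V/def2-TZVP//B3LYP-D3(BJ)/def2-SVP in the gas phase, unless something else is named, and a barrier is counted from the reactant at its lowest located minimum. Between the two sides of the step stands a reaction energy in electronic energy between the separate, relaxed molecules of the two sides at ωB97M-V/def2-TZVP//B3LYP-D3(BJ)/def2-SVP in the gas phase that comes to 6.1 kcal/mol. The climb over the saddle point is a barrier of 42.7 kcal/mol in electronic energy above the reactant at its lowest located minimum at ωB97M-V/def2-TZVP//B3LYP-D3(BJ)/def2-SVP in the gas phase. The blind forecast of 36.0 kcal/mol for the barrier in electronic energy above the reactant at its lowest located minimum at ωB97M-V/def2-TZVP//B3LYP-D3(BJ)/def2-SVP in the gas phase was 6.7 kcal/mol too low. That saddle point has a single imaginary frequency of 1540i cm-1, and the path has a single stage.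

Next comes the geometry around the moving hydrogen. The path opens with H6-C6 measuring 1.10 Å at the reactant end of the path. The saddle point has H6-C6 measuring 1.42 Å at the transition state. The forecast of 1.50 Å for H6-C6 was 0.08 Å too long, which counts as a hit. The path ends with H6-C1 measuring 1.10 Å at the product end of the path. The optimised transition state has H6-C1 measuring 1.46 Å at the transition state. The forecast of 1.40 Å for H6-C1 was 0.06 Å too short, which counts as a hit. H6-C6 at the transition state, 1.42 Å, is shorter than H6-C1, 1.46 Å.

Bond orders and charges can now join the lengths, and the charges are IAO charges and the bond orders are of Wiberg's kind, in the IAO basis, at B3LYP-D3(BJ)/def2-SVP. Around the hydrogen the saddle point carries H6-C1 with a bond order of 0.44 at the transition state and H6-C6 with a bond order of 0.47. In the carbon chain the same structure carries C6-C9 with a bond order of 1.41 and C8-C5 with a bond order of 1.54. Beside them stand C9-C8 with a bond order of 1.36 and C5-C1 with a bond order of 1.28. The moving atom shows H6 with a charge of 0.14 e at the reactant end of the path and H6 with a charge of 0.14 e at the transition state. The carbon giving up the hydrogen shows C6 with a charge of -0.38 e at the reactant end of the path and C6 with a charge of -0.33 e at the transition state. The carbon receiving it shows C1 with a charge of -0.15 e at the reactant end of the path and C1 with a charge of -0.20 e at the transition state.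

How far have the two bonds to hydrogen come at the saddle point? H6-C1 stands at 47% of its change in bond order, and H6-C6 stands at 51% of its change in bond order. H6-C6 and H6-C1 are about equally far along at the transition state, with a synchronicity of 0.96 at the transition state. Along the path H6-C6 and H6-C1 change together. In the motion across the saddle point, of the stretching of the two forming and breaking bonds in the imaginary mode, H6-C6 makes up 52%. On average the two forming and breaking bonds stand at 49% of their change in bond order at the transition state. The blind forecast that the transition state would be late does not hold: the saddle point is central.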